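`[CH:3]#[N+:6][S-:1].C[C:9](C)=[CH:2]c1ccccc1>>C[C:9]1(C)[CH:3]=[N:6][S:1][C@@H:2]1c1ccccc1`

`[CH:3]#[N+:6][S-:1].C[C:9](C)=[CH:2]C=O>>C[C:9]1(C)[CH:3]=[N:6][S:1][C@@H:2]1C=O`

The pair shown is made of two reactions of a single class: from left to right as drawn, a 1,3-dipolar cycloaddition of a nitrile sulfide to an alkene each time.

Same in the phenyl member and the formyl member: the left-hand side holds two separate molecules. One is the nitrile sulfide, a chain of C3, N6 and S1, with one hydrogen on C3, a triple bond C3-N6, a positive formal charge on N6 and a negative one on S1. The other is an alkene with a double bond C9-C2, where C9 carries two methyl groups and C2 carries one hydrogen and the group that varies. The right-hand side is one molecule with a five-membered ring and no formal charges. Its ring runs S1, C2, C9, C3, N6 and closes on S1. Two bonds are new there: C3-C9 forms, and S1-C2 forms. No connection between atoms is gone. C9-C2 drops to a single bond, and C3-N6 is drawn double on the right-hand side. The one changed group is the substituent on C2: a phenyl group in the phenyl member, a formyl group in the formyl member. On both sides it is bonded directly to C2, an atom that gains a new bond, and it stands next to C9; on the right-hand side it stands next to S1 as well.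

Either member's reaction energy is a difference between the separate, relaxed molecules of the two sides: right-hand side less left-hand side; the four reaction energies are electronic energies, computed at B3LYP-D3(BJ)/def2-SVP; lower means further towards the negative; at 1.0 kcal/mol or less apart, two reaction energies are too close to call; reactants and products keep their gas-phase structures, and the solvent model is applied to these in a single-point calculation.

In the gas phase the reaction energy of the phenyl member is -43.5 kcal/mol and that of the formyl member -39.1 kcal/mol; the two differ by 4.4 kcal/mol, with the phenyl member the lower.

For the reaction energy in a conductor-like polarizable continuum model of acetonitrile the calculation returns -41.4 kcal/mol for the phenyl member and -36.7 kcal/mol for the formyl member; the difference comes to 4.7 kcal/mol, and the lower value belongs to the phenyl member.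

The formyl member's reaction energy less the phenyl member's equals the energy of an exchange on paper, in which the formyl member's reaction runs forwards and the phenyl member's backwards.

Between the gas phase and the conductor-like model of acetonitrile the shifts in reaction energy are +2.1 kcal/mol for the phenyl member, +2.4 kcal/mol for the formyl member; the difference was +4.4 kcal/mol and becomes +4.7 kcal/mol: a change of 0.3 kcal/mol.

From 621 reactions of this class 1,131 pairs were formed and counted: one reaction energy shifts by 2.7 kcal/mol and a pair's difference by 0.8 kcal/mol (median sizes); in eight pairs out of ten the difference changes by 1.6 kcal/mol at most; of 879 pairs with a lower member in the gas phase, that member is still the lower in the conductor-like model of acetonitrile in 811, the other one in 2, and the call is too close in 66; this pair was itself counted.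

In the case of one more pair from this class, take the difference as it stands in the gas phase and use that value in the conductor-like model of acetonitrile: eight pairs out of ten stay within 1.6 kcal/mol; the lower member stays the lower in 811 of 879 pairs that can be ranked; one reaction energy alone shifts by 2.7 kcal/mol in the median, at least double the 0.8 kcal/mol of a difference; whether the continuum model is right in itself, these counts do not say.

For this pair the rule is off by 0.3 kcal/mol, a miss within the 1.6 kcal/mol that covers eight pairs in ten; the phenyl member stays the lower member, in the gas phase and in the conductor-like model of acetonitrile.

How often such an estimate holds was counted on some computed cases of the class; for further cases it may hold less often.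

The gas-phase reaction energies are better taken from ωB97M-V/def2-TZVP, which on the same geometries gives -51.5 kcal/mol for the phenyl member and -49.1 kcal/mol for the formyl member.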